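`FC(F)[C:3](C(F)F)=[S:2].C[C:6](=[O:9])[O:5][OH:7]`

Start with what sits around the sulfur. S2 is double-bonded to C3, and C3 carries two difluoromethyl groups. On the peracid, C6 carries a methyl group, a double bond to O9 and a single bond to O5; O5 is joined to O7, and O7 bears H7. As drawn, the step is `FC(F)[C:3](C(F)F)=[S:2].C[C:6](=[O:9])[O:5][OH:7]>>FC(F)[C:3](C(F)F)=[S:2]=[O:7].C[C:6]([OH:9])=[O:5]`. As drawn, from left to right, this step is an oxidation of a thiocarbonyl compound at sulfur to a sulfine (a thiocarbonyl oxide) by a peracid. On the right-hand side S2 carries O7 and keeps its link to C3, while O9 bears the former H7 and O5 stays on C6. The drawing calls for four bond changes: S2-O7 forms and H7-O9 forms, while O7-H7 breaks and O7-O5 breaks.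

The forecaster pictured the lone pair on S2 attacking O7, and it reasoned that the weak O7-O5 bond would break. The forecaster reasoned that the two difluoromethyl groups would make S2 a poorer nucleophile, and it judged that this would push the barrier toward the higher end for peracids. The forecaster expected a strongly exothermic step, so the transition state should come early. The forecaster assumed that H7 would stay on O7 until O7-O5 was close to rupture, and it concluded that the O7-O5 change would come before the O7-H7 change. The proton shift should then happen on the descent, so the path would run in two stages.

Now to the calculation. Bond orders are Wiberg bond orders in the IAO basis. For the energies that come, unless something else is named, an energy here is an electronic energy at B3LYP-D3(BJ)/def2-SVP in the gas phase, and a barrier is counted from the complex of the two partners. Start with S2 and O7: 4% into the stretch of the path in which the bonds change, the electronic energy at B3LYP-D3(BJ)/def2-SVP in the gas phase stands at 10.0 kcal/mol above the complex of the two partners; S2-O7 is 2.44 Å long (bond order 0.09), H7-O9 is 1.73 Å long (0.10), O7-H7 is 1.00 Å long (0.74), O7-O5 is 1.46 Å long (0.91).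

Where does the transition state lie? The transition state comes at 46% of the stretch of the path in which the bonds change. The blind forecast that the transition state would be early holds: the four forming and breaking bonds have made 29% of their change in bond order at the transition state, on average: by that measure (under 40% early, over 60% late) it is early; where it lies on the way, in per cent of the stretch, is another measure.

Do the four bonds change together or one after the other? Along the path O7-H7 lags behind S2-O7, and along the path H7-O9 and O7-H7 change together. On the oxygen and sulfur side, O7-O5 reaches half of its change at 47% of the stretch of the path in which the bonds change, and S2-O7 reaches half of its change at 54% of that stretch. At H7, H7-O9 reaches half of its change at 81% of that stretch, and O7-H7 reaches half of its change at 82% of that stretch. On the sequence of O7-O5 and O7-H7, the blind forecast that O7-O5 would change before O7-H7 along the path holds: along the path O7-H7 lags behind O7-O5. As for the shape of the path, the forecast that the path would run in two stages does not hold: the path has a single stage.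

How high is the climb? The calculation puts it at a 27.7 kcal/mol barrier in electronic energy above the complex of the two partners at ωB97M-V/def2-TZVP//B3LYP-D3(BJ)/def2-SVP in the gas phase, beside a 19.3 kcal/mol barrier in electronic energy above the complex of the two partners at B3LYP-D3(BJ)/def2-SVP in the gas phase. The blind forecast of 18.0 kcal/mol for the barrier in electronic energy above the complex of the two partners at B3LYP-D3(BJ)/def2-SVP in the gas phase lies 1.3 kcal/mol under the calculated value and counts as a hit.

Then take H7 and its two oxygens, O7 and O9: 97% into the stretch of the path in which the bonds change, the electronic energy at B3LYP-D3(BJ)/def2-SVP in the gas phase stands at 15.9 kcal/mol below the complex of the two partners; S2-O7 is 1.60 Å long (bond order 1.19), H7-O9 is 1.00 Å long (0.70), O7-H7 is 1.58 Å long (0.15), O7-O5 is 2.24 Å long (0.05). At 97% of that stretch the path is not yet at its end: the energy there lies 29.2 kcal/mol above the minimum at the product end of the path. The step has a -45.1 kcal/mol reaction energy in electronic energy between the minima at the two ends of the path at B3LYP-D3(BJ)/def2-SVP in the gas phase. Oxidised sulfur needs a larger basis than def2-SVP. With the geometries unchanged, a better level, ωB97M-V/def2-TZVP, gives this step a reaction energy of -54.9 kcal/mol.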